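`[N-:7]=[N+:2]=[O:5].CN(C)C(=O)[C:1](C)=[CH2:3]>>CN(C)C(=O)[C@:1]1(C)[O:5][N:2]=[N:7][CH2:3]1`

`[N-:7]=[N+:2]=[O:5].CC(=O)[C:1](C)=[CH2:3]>>CC(=O)[C@@:1]1(C)[O:5][N:2]=[N:7][CH2:3]1`

As drawn, from left to right, either reaction is a 1,3-dipolar cycloaddition of nitrous oxide to an alkene.

One swap separates the pair, on C1: the dimethylcarbamoyl member carries a carbonyl whose carbon bears a dimethylamino nitrogen, and the acetyl member carries a carbonyl whose carbon bears a methyl group. Note the position. This group is attached directly to C1, an atom that gains a bond in the reaction, but it stays outside the new ring. The rest of the drawing is shared. The partner in both is nitrous oxide, a chain N7, N2, O5 with the formal minus charge on terminal N7 and the formal plus charge on central N2. The alkene has its double bond at C1-C3: C1 also holds a methyl group, and C3 is a methylene end. Two bonds form in each member, O5-C1 and N7-C3. Neither member has a bond drawn as breaking. O5-N2 drops to a single bond, and C1-C3 drops to a single bond. Each product is a five-membered ring running C1, O5, N2, N7, C3, with a double bond between N2 and N7. In it, C1 has four single bonds: to O5, C3, the methyl group and the swapped group.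

Gaps of 1.0 kcal/mol or less are left uncalled; the two barriers have the same kind of zero: the separated molecules; the kind of energy and the medium stay the same throughout: electronic energy, in the gas phase; the geometries come from B3LYP-D3(BJ)/def2-SVP for both levels.

At B3LYP-D3(BJ)/def2-SVP the calculation gives 26.2 kcal/mol for the dimethylcarbamoyl member and 22.7 kcal/mol for the acetyl member, a gap of 3.5 kcal/mol with the acetyl member as the lower.

The barriers at ωB97M-V/def2-TZVP are 31.7 kcal/mol for the dimethylcarbamoyl member and 28.8 kcal/mol for the acetyl member: the two lie 2.9 kcal/mol apart, and the acetyl member has the lower barrier.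

Between B3LYP-D3(BJ)/def2-SVP and ωB97M-V/def2-TZVP the two barriers move by +5.5 kcal/mol (the dimethylcarbamoyl member) and +6.1 kcal/mol (the acetyl member); with its sign, as the acetyl member's barrier less the dimethylcarbamoyl member's, the gap reads -3.5 kcal/mol and then -2.9 kcal/mol: a move of 0.6 kcal/mol.

Over 214 counted pairs, made of 201 reactions of this class, by size, the median move is 5.4 kcal/mol for a barrier and 0.4 kcal/mol for a gap, and eight gaps of ten move by 0.9 kcal/mol or less; the order that is called at B3LYP-D3(BJ)/def2-SVP, in 120 pairs, stands at ωB97M-V/def2-TZVP in 100, is turned round in none and is too close to call in 20; this pair is among those counted.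

When a further pair of the class is taken up, the gap at ωB97M-V/def2-TZVP is usually found within 0.9 kcal/mol of the gap at B3LYP-D3(BJ)/def2-SVP; a barrier by itself moves by 5.4 kcal/mol in the median, at least twice as far as a gap (0.4 kcal/mol); what is counted is what the change of level does to a pair's gap, not the error of either level.

With 0.6 kcal/mol, the move of this pair's gap lies within the allowance of 0.9 kcal/mol; the pair's order holds: the acetyl member has the lower barrier at B3LYP-D3(BJ)/def2-SVP and at ωB97M-V/def2-TZVP.

How often such an estimate holds was counted on some computed cases of the class; for further cases it may hold less often.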